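What is the barrier of this step at each of two levels of theory, and what do I allow for on a next step of its kind?

Let us begin with the groups at the reacting atoms in the drawing, `C=[CH:1][C:7](N)=O.N[OH:6]>>N[O:6][C:7](N)=O.C=[CH2:1]`: C7 bears a carbonyl oxygen and an amino group, C1 stands next to it, and O6 bears an amino group and H6. What changes in this step is this: a carbon-hydrogen bond forms, a carbon-oxygen bond forms, a carbon-carbon bond breaks and a hydrogen-oxygen bond breaks; the class of this step holds steps that start from two molecules, taken from a public data set and computed anew, that share one pattern of such changes with it. For the class it counts which bonds change and which of them share an atom, nothing else in the molecules; no member has more than 10 non-hydrogen atoms.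

Now take the molecules one at a time. One reactant is acrylamide: C1 carries one hydrogen, is double-bonded to a methylene end and is single-bonded to the amide carbon C7. The other is hydroxylamine, with O6 as its oxygen and H6 as the hydrogen on that oxygen. Neither reactant has a ring. In this step O6-H6 breaks and C7-C1 breaks. At the saddle point the reacting atoms C1, C7, O6 and H6 form a ring of four atoms. The products hold the two new bonds. C7-O6 forms, and C7 now bears O6 beside its carbonyl oxygen and amino group. C1-H6 forms, and C1 now bears two hydrogens as a carbon of ethene.

Counted from the separated molecules: electronic energies, gas phase, geometries from B3LYP-D3(BJ)/def2-SVP throughout. 75.0 kcal/mol at M06-2X/def2-TZVP, 73.4 kcal/mol at ωB97M-V/def2-TZVP: this step's barrier moves by -1.6 kcal/mol between the two. Of its class 69 steps are computed alike: for them that move has a median of -0.3 kcal/mol, and eight of ten lie between -1.3 kcal/mol and +0.2 kcal/mol: this step lies under the lower end of that span. Between M06-2X/def2-TZVP and ωB97M-V/def2-TZVP the class's median move is small, -0.3 kcal/mol: on a next step of this class computed alike it is the allowance that counts: 1.0 kcal/mol around the barrier at M06-2X/def2-TZVP with the median added, as in eight of ten or more of these steps. Left as it stands, this step's 75.0 kcal/mol at M06-2X/def2-TZVP lies 1.6 kcal/mol from its barrier at ωB97M-V/def2-TZVP; adding the median gives 74.7 kcal/mol and leaves 1.3 kcal/mol: outside the allowance. This step is one of the 69 steps counted.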